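In `[CH:3]#[N+:8][O-:6].C[C:9](c1ncco1)=[O:2]>>C[C@:9]1(c2ncco2)[O:6][N:8]=[CH:3][O:2]1`, one hydrogen sits on C3 of the nitrile oxide, while a methyl group and an oxazole ring sit on the carbonyl carbon C9 of the ketone. The oxazole ring is attached through its carbon between ring nitrogen and ring oxygen.

As drawn, from left to right, this step is a 1,3-dipolar cycloaddition of a nitrile oxide to a carbonyl group.

What does each molecule bring to the step? The nitrile oxide is a chain of three heavy atoms: C3 is triply bonded to N8, which carries a formal positive charge, and N8 is bonded to O6, which carries a formal negative charge. The ketone brings the double bond between C9 and O2.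

Which bonds change? Two bonds form: C3-O2 joins the end carbon of the chain to the carbonyl oxygen, and O6-C9 joins the end oxygen of the chain to the carbonyl carbon. O2-C9 drops to a single bond, and C3-N8 drops to a double bond.

What is new in the product? It has a five-membered ring, with no formal charges. C9 now bears two ring oxygens beside its methyl group and oxazole ring, and C3 bears O2 and its hydrogen.

Geometries from B3LYP-D3(BJ)/def2-SVP; on them electronic energies in the gas phase, barriers from the separated molecules. This step's barrier is 18.8 kcal/mol at M06-2X/def2-TZVP and 15.8 kcal/mol at ωB97M-V/def2-TZVP: it moves by -3.0 kcal/mol. Among the 69 steps of its class computed alike the median move is -3.2 kcal/mol; between -3.7 kcal/mol and -2.6 kcal/mol lie eight of ten: this step lies inside that span. The rule to carry over to a next step of this class computed alike: barrier at M06-2X/def2-TZVP plus the class's median gives the barrier at ωB97M-V/def2-TZVP, within 0.6 kcal/mol for eight of ten or more of the steps counted. If nothing is added, this step's barrier at M06-2X/def2-TZVP is 3.0 kcal/mol off the one at ωB97M-V/def2-TZVP; the sum with the median, 15.6 kcal/mol, is 0.2 kcal/mol off, within the allowance. This step is one of the 69 steps counted.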